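Which bonds have to be made and broken in `C[Si](C)(C)O[C@@H]1C[C@H:6]2[CH:7]=[CH:4][C@@H:3]1[C:9](=O)[O:1]2>>O=[C:9]=[O:1].C[Si](C)(C)O[C@@H]1C[CH:6]=[CH:7][CH:4]=[CH:3]1`?

Two bonds break, C3-C9 and C6-O1, and no bond forms between atoms that were apart. The two differ as drawn: C3-C9 joins two carbons, one of them a carbonyl carbon, while C6-O1 joins a ring carbon to the ester oxygen.

What is the starting molecule? `C[Si](C)(C)O[C@@H]1C[C@H:6]2[CH:7]=[CH:4][C@@H:3]1[C:9](=O)[O:1]2` is a bicycle with C3 and C6 as its bridgeheads. Three two-atom bridges join them: the alkene unit of C4 and C7, the ester unit of C9 and O1, and a saturated unit of a methylene carbon and a carbon bearing a trimethylsilyl ether. C9 carries a carbonyl oxygen, and the ester group is therefore a lactone held within the bicycle.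

What leaves, and what stays? C9 and O1 leave with the carbonyl oxygen as `O=[C:9]=[O:1]`. The remainder is `C[Si](C)(C)O[C@@H]1C[CH:6]=[CH:7][CH:4]=[CH:3]1`, a six-membered carbocycle with two ring double bonds.

As drawn, from left to right, this step is a retro-Diels-Alder loss of carbon dioxide from the bicyclic adduct of a 2-pyrone and an alkene.

What becomes of the bonds that do not break? As drawn, C4-C7 drops to a single bond. C3-C4 rises to a double bond, and C7-C6 rises to a double bond as well. In the departing fragment, O1-C9 rises to a double bond beside the carbonyl bond that C9 already has.

What does each reacting atom carry? C3 bears one hydrogen, and its ring neighbour on the saturated side is the carbon with the silyl ether oxygen. C6 also bears one hydrogen, and its ring neighbour on that side is the methylene carbon. C4 and C7 each bear one hydrogen and no other group. The silyl ether is thus attached next to C3, and the methylene group stands between its carbon and C6.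

What remains untouched? The silicon carries its three methyl groups, and the silicon-oxygen bond stays as drawn. The carbon bearing the silyl ether keeps its oxygen and its hydrogen. In the product it stands between C3, now an alkene carbon, and the methylene carbon, which is attached to C6, the other end of the diene.

Energies are electronic, at B3LYP-D3(BJ)/def2-SVP in the gas phase, counted from the minimum at the reactant end of the path; how far a bond has come means the share made of its change in Wiberg bond order between the path's two ends.

31.1 kcal/mol up to the saddle point, -8.9 kcal/mol from end to end of the path.

At the saddle point C3-C9 measures 1.78 Å (bond order 0.60) and C6-O1 measures 2.20 Å (bond order 0.27).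

53%: so far, on the mean, the two breaking bonds have come at the saddle point; over 246 steps of the class, computed alike, the median is 54%, and the middle eight tenths run from 53% to 55%: this step lies at the lower edge of that span, within a point of its end.

These steps split at their median reaction energy, -9.5 kcal/mol: the more downhill half has its saddle points at a median of 54%, the other half at 54%: within a point of each other: in this class the two halves do not part; this step is of the less downhill half.

Taken class by class, 167 classes computed alike: the classes' saddle points lie at a median of 26% in the third with the most downhill median reaction energies (-107.9 kcal/mol to -35.0 kcal/mol), 39% in the middle third, 51% in the third at the uphill end (-7.8 kcal/mol to +38.4 kcal/mol); this step's class, at -9.5 kcal/mol, belongs to the middle third; for related steps textbooks know this direction, the more downhill the earlier the saddle point, as the Hammond postulate.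

Of every 100 steps of this step's class 0 have the bond in C3-C9's place further along at the saddle point, 100 the one in C6-O1's place, and in 0 the two are level or no call can be made; in this step C6-O1 is the further along.

Within one point of the median of this step's class: there lie eight of ten or more of its steps, and so much a next step of the class has to allow for. This step's barrier is better taken from ωB97M-V/def2-TZVP, which on the same geometries gives 38.3 kcal/mol.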